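`COC[C@H](C)[c:3]1[n:8][s:1][c:2](=O)[o:7]1`

Let us start with what is on the board. We see a five-membered ring. Going round it we meet C3, N8, S1, C2 and O7. C3 carries a branched alkyl group with a methoxy group at the end of its arm, and C2 carries an exocyclic carbonyl oxygen. Written out, the step is `COC[C@H](C)[c:3]1[n:8][s:1][c:2](=O)[o:7]1>>COC[C@H](C)[C:3]#[N+:8][S-:1].O=[C:2]=[O:7]`.

The step drawn here, read from left to right, is a loss of carbon dioxide from a 1,3,4-oxathiazol-2-one to a nitrile sulfide.

Two ring bonds must break, C3-O7 and S1-C2. On the product side we draw a triple bond between C3 and N8, and C2-O7 gains double-bond character.

What would a forecaster make of this with only the structures in hand? The forecaster pictured one transition state in which both ring bonds break. It expected bond cleavage to run ahead of the gain from forming the two products. The forecaster reasoned that the nitrile sulfide would be high in energy. Carbon dioxide should pay back a share of that cost, and the products should still end above the ring on the electronic surface, with no entropy credit.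

Before we write any energy on the board, we fix our terms: the level is ωB97M-V/def2-TZVP//B3LYP-D3(BJ)/def2-SVP in the gas phase and the energies are given in electronic energy, unless something else is named; a barrier is counted from the reactant at its lowest located minimum. For the climb out of the ring, the calculation finds a 38.5 kcal/mol barrier in electronic energy above the reactant at its lowest located minimum at ωB97M-V/def2-TZVP//B3LYP-D3(BJ)/def2-SVP in the gas phase.

The blind forecast of 31.0 kcal/mol for the barrier in electronic energy above the reactant at its lowest located minimum at ωB97M-V/def2-TZVP//B3LYP-D3(BJ)/def2-SVP in the gas phase came out 7.5 kcal/mol too low.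

Now we take the kinds of energy one at a time, beginning from that bare electronic value. With zero-point energy in the count, we arrive at a 36.2 kcal/mol barrier in electronic energy with zero-point energy above the reactant at its lowest located minimum at ωB97M-V/def2-TZVP//B3LYP-D3(BJ)/def2-SVP in the gas phase. Enthalpy is our next stop, with a 36.8 kcal/mol barrier in enthalpy above the reactant at its lowest located minimum at ωB97M-V/def2-TZVP//B3LYP-D3(BJ)/def2-SVP in the gas phase. Free energy comes after it, and we write down a 35.2 kcal/mol barrier in free energy (harmonic, 1 atm) above the reactant at its lowest located minimum at ωB97M-V/def2-TZVP//B3LYP-D3(BJ)/def2-SVP in the gas phase. Treating the low modes after Grimme, we have a 35.4 kcal/mol barrier in free energy (low modes after Grimme, 1 atm) above the reactant at its lowest located minimum at ωB97M-V/def2-TZVP//B3LYP-D3(BJ)/def2-SVP in the gas phase.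

The standard state of a free energy names the reference concentration at which each dissolved species is counted. Moving to the molar standard state, we have a 35.2 kcal/mol barrier in free energy (harmonic, 1 M) above the reactant at its lowest located minimum at ωB97M-V/def2-TZVP//B3LYP-D3(BJ)/def2-SVP in the gas phase. Its Grimme counterpart is a 35.4 kcal/mol barrier in free energy (low modes after Grimme, 1 M) above the reactant at its lowest located minimum at ωB97M-V/def2-TZVP//B3LYP-D3(BJ)/def2-SVP in the gas phase.

From where do we count? So far our zero has been the reactant at its lowest located minimum. The minimum at the reactant end of the path is a starting point of its own, and from there we count a 38.3 kcal/mol barrier in electronic energy above the minimum at the reactant end of the path at ωB97M-V/def2-TZVP//B3LYP-D3(BJ)/def2-SVP in the gas phase.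

Now we follow the step to where it leads. The step has a reaction energy in electronic energy between the separate, relaxed molecules of the two sides at ωB97M-V/def2-TZVP//B3LYP-D3(BJ)/def2-SVP in the gas phase that comes to 21.6 kcal/mol. On the energy of the products, the blind forecast of 8.0 kcal/mol for the reaction energy in electronic energy between the separate, relaxed molecules of the two sides at ωB97M-V/def2-TZVP//B3LYP-D3(BJ)/def2-SVP in the gas phase came out 13.6 kcal/mol too low. The path has a reaction energy in electronic energy between the minima at the two ends of the path at ωB97M-V/def2-TZVP//B3LYP-D3(BJ)/def2-SVP in the gas phase that comes to 16.9 kcal/mol. We also find a reaction energy in electronic energy between the minima at the two ends of the path at B3LYP-D3(BJ)/def2-SVP in the gas phase that comes to 9.0 kcal/mol.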